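In `C[CH2:7][S:5][S@@:4](c1ccc(Br)cc1)=[O:1]` a methyl group and H7 sit on C7, and C7 is bonded to S5. S5 is joined to S4, which carries the sulfinyl oxygen O1 and a bromophenyl ring. The step as drawn is `C[CH2:7][S:5][S@@:4](c1ccc(Br)cc1)=[O:1]>>C[CH:7]=[S:5].Brc1ccc([S:4][OH:1])cc1`. The step drawn here, read from left to right, is a syn elimination of a thiosulfinate over five centres, giving a thiocarbonyl compound and a sulfenic acid. On the drawing H7-O1 forms, H7-C7 and S5-S4 break, C7-S5 rises to a double bond, and S4-O1 drops to a single bond. To follow how far these bonds travel, note that by bond order is meant the Wiberg bond order in the IAO basis, by charge the IAO charge, at B3LYP-D3(BJ)/def2-SVP.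

From the structures one would expect O1 to reach over and pull H7 off C7. The forecaster reasoned that the S5-S4 bond would be long and weak, so breaking it should cost comparatively little. It judged that the bromine on the ring should make S4 a better leaving group. It mistakenly held that the lone pairs on S5 should readily supply the electrons for the new carbon-sulfur bond, though those electrons come from the breaking H7-C7 bond. The forecaster argued that the carbon-hydrogen bond breaking in the same motion should still carry a real cost. At the transition state H7 would stand roughly midway between C7 and O1. The forecaster concluded that H7-O1 would be further along than S5-S4.

The calculation locates a saddle point with a single imaginary frequency of 1349i cm-1. Its geometry has 1.23 Å for H7-O1 and 1.38 Å for H7-C7 and 2.62 Å for S5-S4 at the transition state. These stand against H7-C7 measuring 1.11 Å at the reactant end of the path and S5-S4 measuring 2.21 Å. The blind forecast of 1.32 Å for H7-O1 at the transition state turned out 0.09 Å too long, which counts as a hit. On the sulfur-sulfur distance, the forecast of 2.55 Å for S5-S4 turned out 0.07 Å too short, which counts as a hit.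

How far has each bond come? The saddle point carries an H7-O1 bond order of 0.45, an H7-C7 bond order of 0.43 and an S5-S4 bond order of 0.38. The link between C7 and S5 stands at a C7-S5 bond order of 1.38. H7-O1 has made 56% of its change in bond order, and S5-S4 has made 51% of its change in bond order. H7-O1 and H7-C7 are about equally far along at the transition state, and H7-C7 and S5-S4 are about equally far along at the transition state. The blind forecast that H7-O1 would be further along than S5-S4 at the transition state stays open: the calculation does not settle it. The saddle point is central, and the path has a single stage.

What moves in the imaginary mode? H7-O1 makes up 49% of the stretching of the three forming and breaking bonds in the imaginary mode, and H7-C7 makes up 51% of the stretching of the three forming and breaking bonds in the imaginary mode. S5-S4 makes up 0% of the stretching of the three forming and breaking bonds in the imaginary mode.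

Where does charge go on the sulfinyl unit? That unit starts out with S4 with a charge of 0.97 e at the reactant end of the path and O1 with a charge of -0.81 e. Next come S4 with a charge of 0.70 e at the transition state and O1 with a charge of -0.65 e.

How high is the climb? Throughout the energies that come now, the level is ωB97M-V/def2-TZVP//B3LYP-D3(BJ)/def2-SVP in the gas phase, the energies are given in electronic energy and a barrier is counted from the minimum at the reactant end of the path, unless something else is named. The calculation gives a 29.6 kcal/mol barrier in electronic energy above the minimum at the reactant end of the path at ωB97M-V/def2-TZVP//B3LYP-D3(BJ)/def2-SVP in the gas phase. The blind forecast of 28.0 kcal/mol for the barrier in electronic energy above the minimum at the reactant end of the path at ωB97M-V/def2-TZVP//B3LYP-D3(BJ)/def2-SVP in the gas phase turned out 1.6 kcal/mol too low, which counts as a hit. The step ends at a reaction energy of 10.9 kcal/mol in electronic energy between the minima at the two ends of the path at ωB97M-V/def2-TZVP//B3LYP-D3(BJ)/def2-SVP in the gas phase.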